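`C[C:14](C)=[C:1](O)[CH3:12].C[C:3](C)=[CH2:8]>>C[C:3](C)([CH3:8])[C:14](C)(C)[C:1](O)=[CH2:12]` is the first reaction of this discussion, and `[H]/N=[C:13](\C)[NH2:5].C[C:2]1=[CH:11]C1>>[H]/N=[C:13](\C)[CH:11]1C[C:2]1(C)[NH2:5]` is the second reaction. How far apart, in electronic energy and in free energy, lie the barrier for an enol handing a hydrogen to a branched alkene while the two carbon frameworks join, and the barrier for an amidine adding across the ring double bond of a methylcyclopropene?

The first reaction begins with two small unsaturated molecules. One partner, `C[C:14](C)=[C:1]([CH3:12])O`, is an enol: a carbon-carbon double bond joins C14, which carries two methyl groups, to C1, which carries a hydroxyl group and a methyl group, C12. Neither carbon of that double bond bears a hydrogen; the hydrogens of the enol sit on its three methyl groups and on the oxygen. H12 is one of the three hydrogens on C12. The other partner, `[CH2:8]=[C:3](C)C`, is an alkene with its double bond between C3 and C8: C3 carries two methyl groups, and C8 is a methylene end.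

Two bonds form and one breaks in the first reaction. C8-H12 forms and turns the methylene end into a methyl group. C14-C3 forms and ties the two partners to each other through carbon. C12-H12 breaks, and H12 leaves the methyl group of the enol. Three further bonds change between single and double in the drawing: C1-C12 rises to a double bond, C14-C1 drops to a single bond, and C3-C8 drops to a single bond. At the saddle point the reacting atoms make up a ring of six atoms: C12, H12, C8, C3, C14 and C1.

One molecule stands at the end, `[CH2:12]=[C:1](O)[C:14](C)(C)[C:3](C)(C)[CH3:8]`. It is an enol again, and a different one. The hydroxyl group stays on C1, and the double bond at C1 now runs to C12, a methylene end where a methyl group stood at the start. C14 keeps its two methyl groups and C3 keeps its two, and C8 has become a third methyl group on C3. C3 now heads a tert-butyl group, and C14 and C3 are neighbouring carbons, each bonded to four carbons. The product has one carbon-carbon double bond where the two partners had two between them.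

The second reaction also begins with two molecules, and a nitrogen stands among its reacting atoms. One partner, `[H]/N=[C:13](\C)[NH2:5]`, is an amidine: C13 carries a methyl group, an imine nitrogen with its one hydrogen, and the amino group N5. The other partner, `C[C:2]1=[CH:11]C1`, is a methylcyclopropene, a ring of three carbons with a double bond between C2 and C11. C2 carries a methyl group, C11 carries one hydrogen, and the third ring atom is a methylene group.

Two bonds form and one breaks here too. C11-C13 forms and ties the amidine carbon to the ring. C2-N5 forms and places the amino group on the ring. C13-N5 breaks and parts the amino group from the carbon that held it. C2-C11 drops to a single bond. At the saddle point the reacting atoms make up a ring of four atoms: C13, N5, C2 and C11. N5 carries its two hydrogens from start to finish, and C11 keeps its own.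

The product, `[H]/N=[C:13](\C)[CH:11]1C[C:2]1(C)[NH2:5]`, is again one molecule. It still holds the ring of three carbons, now with no double bond in that ring. C2 carries both its methyl group and the amino group N5, and C11 carries C13 beside its one hydrogen. C13 keeps its methyl group and its imine nitrogen, so the amidine of the start has become an imine, and an amine now stands on the ring.

Side by side, the two drawings have some features in common. Each takes two neutral molecules to one, with every atom kept. Each ties its partners through one new carbon-carbon bond and turns a carbon-carbon double bond of the partner free of heteroatoms into a single bond. What travels between the partners is a hydrogen in the first reaction and an amino group in the second. The reacting atoms are five carbons and a hydrogen in one, three carbons and a nitrogen in the other. The first reaction has no ring in its drawn molecules, and the second carries a ring of three carbons from start to finish. Counted off the drawings, the bonds to hydrogen number ten in the enol and eight in the alkene, six in the amidine and six in the methylcyclopropene.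

Read off the atoms that change, in the first reaction a hydrogen is among the atoms whose bonds form or break, in the second reaction none is; both start from two molecules and end as one; the two are paired because their electronic barriers lie within 5.0 kcal/mol, their heavy atoms within three, they share no molecule and are not of one class.

All barriers here stand at ωB97M-V/def2-TZVP on geometries from B3LYP-D3(BJ)/def2-SVP in the gas phase; each barrier is counted from the separated molecules. Zero-point and thermal terms come from a frequency calculation at B3LYP-D3(BJ)/def2-SVP, at 298.15 K. The barrier of the first reaction, kind by kind, in kcal/mol: 39.7 (electronic energy), 38.8 (with zero-point energy), 37.6 (enthalpy), 53.1 (free energy, harmonic, 1 atm), 51.0 (free energy, low modes after Grimme, 1 M). For the second reaction, in kcal/mol: 39.2 in electronic energy, 40.4 with zero-point energy, 39.4 as an enthalpy, 53.4 as a free energy (harmonic, 1 atm), 51.6 as a free energy (low modes after Grimme, 1 M).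

From 1 atm to 1 M both free-energy barriers fall by 1.9 kcal/mol at 298.15 K (RT ln 24.46): in each reaction two molecules become one saddle point. The low modes' treatment after Grimme moves the first reaction's barrier by about -0.3 and the second's by about +0.1 kcal/mol in the last step, apart from the standard state.

In electronic energy and in free energy (low modes after Grimme, 1 M) alike the two barriers lie within 1.0 kcal/mol of each other. Zero-point energy changes the first reaction's barrier less the second's by -2.1, the step to enthalpy by -0.2, the step to free energy by +1.5 and the last step by -0.3 kcal/mol: -1.1 kcal/mol in all, from +0.5 kcal/mol in electronic energy to -0.6 kcal/mol in free energy (low modes after Grimme, 1 M); a plus raises the first reaction's barrier against the second's. Of the four steps zero-point energy moves the gap most; among pairs of this kind (a hydrogen at the changing bonds in one reaction alone; both from two molecules to one) drawn as this one is, computed alike, in which one step leads at all, it is that step in 57 of every 100; what zero-point energy gives, the step to free energy takes back in part. Zero-point energy shifts the first reaction's barrier by -0.9 and the second reaction's by +1.2 kcal/mol; 2.1 kcal/mol lies between the two steps, and the lower one is the first reaction's.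

C12-H12 is a bond of the methyl group that C1 of the enol carries beside its hydroxyl group. Across the two drawings, above 2,500 cm-1 the first reaction has eighteen modes in the two separate molecules and seventeen at the saddle point, the second twelve and twelve; in both the first count equals the number of bonds to hydrogen atoms; C12-H12, the one bond to hydrogen that breaks in the first reaction, stands beside one such mode that is missing at its saddle point; the second reaction has no bond to hydrogen that breaks and keeps every such mode. With the stretches of bonds to hydrogen kept apart from everything else, of the two zero-point steps the modes above 2,500 cm-1 give -4.3 in the first reaction and -0.9 kcal/mol in the second, 3.4 kcal/mol apart, the lower in the first reaction; all other modes together give +3.4 in the first and +2.1 kcal/mol in the second. For the pair drawn here, the enol with its alkene and the amidine with its methylcyclopropene, the zero-point step is the lower where a hydrogen is among the atoms whose bonds form or break, as in 67 of 100 pairs of this kind; here every pair of the kind is counted, whichever step leads, and only the two zero-point steps are compared. In the first reaction one stretch of a bond to hydrogen, a mode above 2,500 cm-1, is there in the two separate molecules and not at the saddle point: that of the bond that breaks; its zero-point energy comes off the barrier; the modes above 2,500 cm-1 put 3.4 kcal/mol between the two zero-point steps, and all other modes together take back 1.3 kcal/mol of it.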